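`FC(F)(F)[C:9]([CH:3]=[C:2]=[O:10])=[O:5].C[C:7](CCC#N)=[O:8]>>C[C@:7]1(CCC#N)[O:5][C:9](C(F)(F)F)=[CH:3][C:2](=[O:10])[O:8]1`

`Cl[C:9]([CH:3]=[C:2]=[O:10])=[O:5].C[C:7](CCC#N)=[O:8]>>C[C@:7]1(CCC#N)[O:5][C:9](Cl)=[CH:3][C:2](=[O:10])[O:8]1`

The two reactions shown share their class: either one, taken from left to right as drawn, is a [4+2] cycloaddition of an alpha-oxoketene with a carbonyl compound to a 1,3-dioxin-4-one.

One change separates the two drawings: the group on C9, trifluoromethyl in the trifluoromethyl member and chloro in the chloro member. From here on, my notes cover both members at once.

Left-hand side: two molecules. One is the alpha-oxoketene. Its C9 carries the varied group, a double bond to O5 and a single bond to C3. C3 carries one hydrogen and a double bond to C2, the ketene carbon, which is double-bonded to O10. The other is the ketone: C7 is double-bonded to O8 and carries a methyl group and a chain of two methylene units ending in a cyano group.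

Right-hand side: one molecule, with a six-membered ring running C7, O5, C9, C3, C2, O8 and back to C7.

New on the right: O5-C7 forms, and C2-O8 forms. Gone from the left are three double bonds: O5-C9 drops to a single bond, C3-C2 drops to a single bond, and C7-O8 drops to a single bond. C9-C3 rises to a double bond.

Where the group sits: on the left, on the carbonyl carbon C9; on the right, on the ring carbon C9, between O5 and C3. On both sides that is directly on an atom whose bonds change, and next to O5, one end of a new bond.

The four numbers rest on the structures optimised at B3LYP-D3(BJ)/def2-SVP, on which the harmonic frequencies are computed at the same level; a difference of 1.0 kcal/mol or less is too close to call; above that, the lower reaction energy is the more negative or less positive one; the level B3LYP-D3(BJ)/def2-SVP and the gas phase are common to the four reaction energies; one definition serves both members: right-hand side less left-hand side, taken between the separate, relaxed molecules of the two sides; each free energy is that of ideal gases at 1 atm and 298.15 K; where two molecules become one, the free motion of two is traded for vibration in one, and the entropy so lost puts the reaction energy in free energy above the electronic one.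

In electronic energy the trifluoromethyl member shows a reaction energy of -29.7 kcal/mol, the chloro member one of -18.8 kcal/mol; the two differ by 10.9 kcal/mol, with the trifluoromethyl member the lower.

The reaction energies in free energy are -8.7 kcal/mol (the trifluoromethyl member) and 1.5 kcal/mol (the chloro member): a difference of 10.2 kcal/mol, and the trifluoromethyl member lies lower.

The difference, the chloro member's reaction energy less the trifluoromethyl member's, is what a formal exchange would cost or give: the chloro member's reaction forwards together with the trifluoromethyl member's backwards.

From electronic energy to free energy, +21.0 kcal/mol is the shift of the trifluoromethyl member's reaction energy and +20.3 kcal/mol that of the chloro member's; with its sign, the difference is +10.9 kcal/mol before and +10.2 kcal/mol after the change, 0.7 kcal/mol apart.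

Within the class (824 counted pairs from 468 reactions), the median shift of a reaction energy is 19.7 kcal/mol in size, the median change of a difference 0.4 kcal/mol; eight in ten differences change by 0.8 kcal/mol or less; 551 pairs can be ranked in electronic energy, and in free energy the ranking is unchanged in 498, reversed in 3 and lost, as too close, in 50; this pair is part of that count.

In the case of one more pair from this class, the difference in free energy can be put equal to the one in electronic energy, a rule that is off by 0.8 kcal/mol or less eight times out of ten; the ranking is kept in 498 of 551 ranked pairs; one reaction energy alone shifts by 19.7 kcal/mol in the median, at least double the 0.4 kcal/mol of a difference; the 0.8 kcal/mol reflects how the differences scatter, not how accurate the harmonic treatment is.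

Carried over unchanged, this pair's difference would be off by 0.7 kcal/mol, within the 0.8 kcal/mol allowed; and the trifluoromethyl member keeps the lower reaction energy from electronic energy to free energy.

How often such an estimate holds was counted on some computed cases of the class; for further cases it may hold less often.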